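Read the reactant `O=[C:1](O)[C:9](=[C:8](O)O)[NH2:7]` as drawn. C9 carries the amino nitrogen N7 and the carboxyl carbon C1, and it is doubly bonded to C8, which bears two hydroxyl groups. In the product `O=[C:1](O)[C:8](O)(O)[C-:9]=[NH2+:7]` the carboxyl group sits on C8 beside the two hydroxyl groups, and C9 keeps only N7 and C8 as neighbours, drawn with a negative formal charge next to a positively charged nitrogen.

Which bonds must change? C8-C1 forms and C1-C9 breaks. The drawn double bond C8-C9 drops to a single bond, and C9-N7 rises to a double bond. C1, C8 and C9 make up a ring of three atoms at the transition state, so the carboxyl group passes from one carbon to its neighbour.

What would one expect from the structures alone? The forecaster pictured a bridged arrangement in which C1 would be in touch with both carbons at once. It reasoned that the double bond would reach toward the carboxyl carbon and that the old bond would let go only afterwards. The forecaster expected all of this to happen in one continuous stage through a single transition state. The forecaster judged the product to be costly and expected the transition state to lie late on that ground. The forecaster reasoned that a strong bond between carbons had to be given up and that the barrier should therefore be large.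

Two conventions are needed to follow the path. For the energies, what follows is electronic energy at B3LYP-D3(BJ)/def2-SVP in the gas phase wherever nothing else is named, with each barrier counted from the minimum at the reactant end of the path. For the bonds, by bond order is meant the Wiberg bond order in the IAO basis.

Where do the atoms of the three-membered ring stand in the opening part of the stretch? The thing to look at is the distance from C1 to each of its two partners: at 25% of the stretch of the path in which the bonds change the electronic energy at B3LYP-D3(BJ)/def2-SVP in the gas phase is 39.0 kcal/mol above the minimum at the reactant end of the path, with C8-C1 at 2.17 Å (bond order 0.09), C1-C9 at 1.49 Å (1.01).

Where does the top of the path come? The calculation places it so: the transition state comes at 68% of the stretch of the path in which the bonds change. On its position, the blind forecast that the transition state would be late does not hold: judged by how far the bond changes have come, the transition state is central.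

How do the two bonds of the migrating carbon share the stretch? The calculation gives one mark for each: C8-C1 reaches half of its change at 67% of the stretch of the path in which the bonds change, and C1-C9 reaches half of its change at 63% of that stretch. On the sequence, the blind forecast that C8-C1 would change before C1-C9 along the path stays open: the calculation does not settle it.

Is there any pause on the way? On the shape of the path, the forecast that the path would run in one stage holds: the path has a single stage.

What is left at the product end of the stretch? Look again at the same two distances from C1: at 99% of the stretch of the path in which the bonds change the electronic energy at B3LYP-D3(BJ)/def2-SVP in the gas phase is 53.4 kcal/mol above the minimum at the reactant end of the path, with C8-C1 at 1.60 Å (bond order 0.82), C1-C9 at 2.25 Å (0.05).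

How high is the top? The calculation gives a barrier of 66.7 kcal/mol in electronic energy above the minimum at the reactant end of the path at B3LYP-D3(BJ)/def2-SVP in the gas phase. On the same geometries the calculation also gives a barrier of 63.5 kcal/mol in electronic energy above the minimum at the reactant end of the path at ωB97M-V/def2-TZVP//B3LYP-D3(BJ)/def2-SVP in the gas phase. On the height, the blind forecast of 55.0 kcal/mol for the barrier in electronic energy above the minimum at the reactant end of the path at B3LYP-D3(BJ)/def2-SVP in the gas phase came out 11.7 kcal/mol too low.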